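`Fc1ccc([NH2+:4][BH3-:7])cc1.C[N:8]=[CH2:9]>>Fc1ccc([NH:4][BH2:7])cc1.C[NH:8][CH3:9]`

`COC(=O)C[NH2+:4][BH3-:7].C[N:8]=[CH2:9]>>COC(=O)C[NH:4][BH2:7].C[NH:8][CH3:9]`

Each of the two reactions drawn here, read from left to right, is a transfer of two hydrogens from an amine borane to an imine.

The imine is the same molecule in the 4-fluorophenyl member and the (methoxycarbonyl)methyl member: N8 bears a methyl group and is double-bonded to the terminal carbon C9. The reacting core of the amine borane is also common to both. N4, drawn with a positive formal charge, bears H4 and a second hydrogen and is joined to B7, drawn with a negative formal charge. B7 bears H7 and two other hydrogens. In each reaction, H4-N4 and B7-H7 break, while H4-N8 and H7-C9 form. C9-N8 drops to a single bond. The one group that is changed is the third substituent on N4, an atom that loses its bond to H4. In the 4-fluorophenyl member, N4 is bonded directly to a benzene ring that carries fluorine para to N4. In the (methoxycarbonyl)methyl member, a methylene carbon joins N4 to a methyl ester group. Each reaction gives a neutral aminoborane, in which N4 keeps its group and one hydrogen and B7 keeps two hydrogens. The second product of each is dimethylamine, with the former H4 on N8 and the former H7 on C9.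

The zero of both barriers is the separated molecules; no structure is optimised anew for either level: the geometries are those of B3LYP-D3(BJ)/def2-SVP; gaps of 1.0 kcal/mol or less are left uncalled; the kind of energy and the medium stay the same throughout: electronic energy, in the gas phase.

For the 4-fluorophenyl member the barrier at M06-2X/def2-TZVP is 9.0 kcal/mol, for the (methoxycarbonyl)methyl member it is 12.1 kcal/mol; the 4-fluorophenyl member's is the lower by 3.1 kcal/mol.

At ωB97M-V/def2-TZVP, the 4-fluorophenyl member has a barrier of 9.5 kcal/mol and the (methoxycarbonyl)methyl member one of 13.5 kcal/mol, a gap of 4.0 kcal/mol with the 4-fluorophenyl member as the lower.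

With the change of level the 4-fluorophenyl member's barrier moves by +0.5 kcal/mol and the (methoxycarbonyl)methyl member's by +1.4 kcal/mol: the gap (the (methoxycarbonyl)methyl member's barrier less the 4-fluorophenyl member's) goes from +3.1 kcal/mol to +4.0 kcal/mol and so moves by 0.9 kcal/mol.

Over 148 counted pairs, made of 122 reactions of this class, 1.8 kcal/mol is the median size of a barrier's move and 0.3 kcal/mol that of a gap's; eight of ten gaps move by 0.6 kcal/mol or less; of the 90 pairs whose gap is called at M06-2X/def2-TZVP, the order at ωB97M-V/def2-TZVP is the same in 80, the reverse in none and too close to call in 10; this pair is among those counted.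

If a further pair of this class is in question, what the gap is at M06-2X/def2-TZVP serves as the estimate at ωB97M-V/def2-TZVP, and eight of ten stay within 0.6 kcal/mol of that; a barrier by itself moves by 1.8 kcal/mol in the median, at least twice as far as a gap (0.3 kcal/mol); these numbers are on the change of level alone, not on how true either level is.

Worked on this pair: a move of 0.9 kcal/mol, beyond the allowance of 0.6 kcal/mol; the 4-fluorophenyl member has the lower barrier at M06-2X/def2-TZVP and at ωB97M-V/def2-TZVP alike: the order holds.

How often such an estimate holds was counted on some computed cases of the class; for further cases it may hold less often.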